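On seeing `CCC[C:9](=[O:6])[CH:7]=[C:1]=[O:3].CO[C:2]#[CH:8]>>CCC[c:9]1[o:6][c:2](OC)[cH:8][c:1](=[O:3])[cH:7]1`, the forecaster judged the central ketene carbon C1 to be the most electrophilic site of the left-hand molecule. The step drawn here, read from left to right, is a [4+2] cycloaddition of an alpha-oxoketene with an alkyne to a 4H-pyran-4-one. Partner A is `CCC[C:9](=[O:6])[CH:7]=[C:1]=[O:3]`, which bears C1, O3, O6, C7 and C9, and partner B is `[CH:8]#[C:2]OC`, which bears C2 and C8.

In partner A, C9 carries the propyl chain and the carbonyl oxygen O6, C7 links C9 to C1, and C1 is double-bonded to both C7 and O3. In partner B, the triple bond joins C2, which bears the methoxy group, to C8, which bears the hydrogen. Two bonds form, O6-C2 and C1-C8. The product holds a six-membered ring.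

The forecaster reasoned that the cumulated carbonyl and the neighbouring acyl group would pull on C1. It also reasoned that the methoxy group would make C8 the nucleophilic end of the alkyne and C2 the site to accept the ring oxygen. The forecaster pictured C8 attacking C1 while the ring oxygen waited to close onto C2. C1-C8 was expected to be the advanced bond at the saddle point, and O6-C2 was expected to stay much longer. The forecaster argued that a very reactive ketene and a strong donor should be well matched, and it reasoned that the barrier should be low. The forecaster concluded that the strong drive toward the product and the lagging second bond would give an early transition state.

What shape does the saddle point take? The calculation locates it with a single imaginary frequency of 247i cm-1, and the optimised structure has a C1-C8 distance of 2.09 Å at the transition state. The forecast of 2.15 Å for C1-C8 came out 0.06 Å too long, which counts as a hit. The same structure has an O6-C2 distance of 2.64 Å. The forecast of 2.75 Å for O6-C2 came out 0.11 Å too long, which counts as a hit. For comparison, the far end of the reaction has a C1-C8 distance of 1.46 Å at the product end of the path and an O6-C2 distance of 1.35 Å.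

Next comes the bonding. The charges are IAO charges and the bond orders are of Wiberg's kind, in the IAO basis, at B3LYP-D3(BJ)/def2-SVP. How far have the two new bonds come? The saddle point carries a C1-C8 bond order of 0.32 at the transition state and an O6-C2 bond order of 0.03. C1-C8 has made 29% of its change in bond order, and O6-C2 has made 2% of its change in bond order. The two forming bonds have made 16% of their change in bond order on average. The blind forecast that the transition state would be early holds: the saddle point is early.

What does the motion across the saddle point look like? C1-C8 makes up 95% of the stretching of the two forming bonds in the imaginary mode, and O6-C2 makes up 5% of the stretching of the two forming bonds in the imaginary mode. The path runs in one stage.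

Has electron density moved between the molecules by this point? Partner B has given up 0.24 e of charge at the transition state, and partner A has taken up 0.24 e of charge at the transition state.

The remaining questions concern energy. What follows is electronic energy at ωB97M-V/def2-TZVP on geometries from B3LYP-D3(BJ)/def2-SVP in the gas phase wherever nothing else is named, with each barrier counted from the complex of the two partners. Between the two ends of the path lies a reaction energy of -62.8 kcal/mol in electronic energy between the minima at the two ends of the path at ωB97M-V/def2-TZVP//B3LYP-D3(BJ)/def2-SVP in the gas phase.

What does reshaping the two partners cost? The electronic distortion energy of partner B at B3LYP-D3(BJ)/def2-SVP in the gas phase, 5.6 kcal/mol, is smaller than that of partner A, 16.7 kcal/mol. Set against this cost stands an electronic interaction energy of -19.0 kcal/mol between the two distorted partners at the transition state at B3LYP-D3(BJ)/def2-SVP in the gas phase.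

How high, then, is the barrier? With the saddle point and the minima on both sides kept as optimised at B3LYP-D3(BJ)/def2-SVP, the barrier in electronic energy above the complex of the two partners in the gas phase comes to 11.8 kcal/mol at B3LYP-D3(BJ)/def2-SVP, 10.6 kcal/mol at B3LYP-D3(BJ)/6-31G(d), 15.2 kcal/mol at M06-2X/6-31G(d), 10.8 kcal/mol at PBE0-D3(BJ)/def2-SVP and 17.2 kcal/mol at ωB97M-V/def2-TZVP. The blind forecast of 11.0 kcal/mol for the barrier in electronic energy above the complex of the two partners at ωB97M-V/def2-TZVP//B3LYP-D3(BJ)/def2-SVP in the gas phase came out 6.2 kcal/mol too low.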